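`[Au+:1]<-1(<-[C:2]2N(C=CN2c2c(cccc2C)C)c2c(cccc2C)C)<-[C:3](c2c(ccc(c2[NH2:6])[O:7]C)[C@@H]2C[C@@H]2c2ccc(OC)c(OC)c2OC)#[C:5]1C`

On both sides of the step, Au1 stays bonded to C2, C3 stays bonded to C5, and C5 keeps its methyl group. The aryl ring keeps its methoxy group at O7 and its cyclopropane ring, which still carries a phenyl ring with methoxy groups, and N6 keeps H6.

The step reads `[Au+:1]<-1(<-[C:2]2N(C=CN2c2c(cccc2C)C)c2c(cccc2C)C)<-[C:3](c2c(ccc(c2[NH2:6])[O:7]C)[C@@H]2C[C@@H]2c2ccc(OC)c(OC)c2OC)#[C:5]1C>>[Au:1](<-[C:2]1N(c2c(cccc2C)C)C=CN1c1c(C)cccc1C)[C:3]1c2c(ccc(c2[NH2+:6][C:5]=1C)[O:7]C)[C@H]1[C@@H](c2ccc(OC)c(c2OC)OC)C1`. The step is the attack of an ortho heteroatom on an aryl alkyne bound to gold. The ligands of Au1 at the start include a dixylyl imidazolylidene carbene, and beside that ligand Au1 holds C3 and C5 side-on. N6 is the amine nitrogen on the aryl ring, and the final drawing has an indole ring with Au1 on C3 and the methyl group on C5. In the drawing C5-N6 forms while Au1-C5 breaks. Behind both geometries and energies stands OrbMol v2 (a neural network potential). The complex is a cation with one charge, treated without a counterion.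

How far apart do C5 and N6 stand along the way? C5-N6 is 2.27 Å at the saddle point and 1.52 Å in the second minimum. How does Au1 let go of C5, and what happens at C3? Au1-C5 is 2.22 Å in the first minimum, 2.64 Å at the transition state and 3.03 Å in the second minimum. Au1-C3 runs from 2.31 Å in the first minimum to 2.09 Å at the saddle and to 2.05 Å in the second minimum. What happens to the C3-C5 length? C3-C5 moves from 1.23 Å in the first minimum to 1.26 Å at the saddle and to 1.34 Å in the second minimum. What do the angles at C3 and Au1 read? The angle Au1-C3-C5 reads 101° in the transition structure, against 71° in the first minimum and 126° in the second minimum, and the angle C2-Au1-C3 moves from 177° at the transition state to 178° in the second minimum. Does H6 stay by O7? The distance H6···O7 runs from 2.2 Å through 2.5 Å at the saddle point to 2.8 Å.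

What does the step cost, and does it run downhill? OrbMol v2 was fitted to ωB97M-V/def2-TZVPD; a small network taught at that level on similar steps corrected its electronic energies. Zero-point energy is left out of the electronic energies. Barriers count from the first minimum, as gas-phase electronic energy, where nothing else is named. The step faces a 13.1 kcal/mol barrier in electronic energy. One starting conformer underlies the barrier. Counted from the start, the final form is 8.0 kcal/mol lower in electronic energy, which leaves a return barrier of 21.1 kcal/mol in electronic energy. The thermal terms were taken from the uncorrected potential. The step carries a barrier of 14.2 kcal/mol in free energy (298 K, one atmosphere, Grimme's treatment of low modes), and the free energy of the step at 298 K comes to -3.4 kcal/mol.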